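`c1cc[c:6]([O:8]/[CH:7]=[N:3]/C2CC2)cc1`

A phenyl ring is joined through its carbon C6 to oxygen O8. O8 is bonded to C7, which carries one hydrogen and is double-bonded to N3. N3 carries a cyclopropyl ring. The step to be read is `c1cc[c:6]([O:8]/[CH:7]=[N:3]/C2CC2)cc1>>c1cc[c:6]([N:3](C2CC2)[CH:7]=[O:8])cc1`.

The step drawn here, read from left to right, is a Chapman rearrangement.

Which bonds change? C6-N3 forms and C6-O8 breaks. In the drawing, O8-C7 rises to a double bond and C7-N3 drops to a single bond.

What should the climb depend on? The forecaster pictured N3 attacking C6 through a four-membered arrangement. It reasoned that poor overlap there should push the barrier up. It judged that a phenyl ring with no electron-withdrawing substituent would make C6 a reluctant electrophile.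

And the overall energy? The forecaster reasoned that the stronger carbonyl bond should make the step release energy. It thought that the phenyl group would also be comfortable in conjugation on nitrogen.

How high is the climb? Energies are given in electronic energy at ωB97M-V/def2-TZVP//B3LYP-D3(BJ)/def2-SVP in the gas phase and a barrier is counted from the reactant at its lowest located minimum, unless something else is named. The calculation finds a barrier of 45.9 kcal/mol at ωB97M-V/def2-TZVP//B3LYP-D3(BJ)/def2-SVP in the gas phase, in electronic energy, above the reactant at its lowest located minimum. The blind forecast of 40.0 kcal/mol for the barrier in electronic energy above the reactant at its lowest located minimum at ωB97M-V/def2-TZVP//B3LYP-D3(BJ)/def2-SVP in the gas phase turned out 5.9 kcal/mol too low.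

Where else can the count begin? The minimum at the end of the path is a starting point of its own. Counted from there, the step has a barrier of 45.9 kcal/mol at ωB97M-V/def2-TZVP//B3LYP-D3(BJ)/def2-SVP in the gas phase, in electronic energy, above the minimum at the reactant end of the path.

What do other levels give? On the geometries optimised at B3LYP-D3(BJ)/def2-SVP, the saddle point's and those of the minima on both sides, the barrier in electronic energy above the reactant at its lowest located minimum in the gas phase comes to 46.5 kcal/mol at B3LYP-D3(BJ)/def2-SVP, 45.6 kcal/mol at B3LYP-D3(BJ)/6-31G(d), 50.5 kcal/mol at M06-2X/6-31G(d), 49.4 kcal/mol at M06-2X/def2-TZVP and 45.9 kcal/mol at ωB97M-V/def2-TZVP.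

Each can be set against the level of the geometry. A change of basis set alone comes to this: in electronic energy in the gas phase, the change from B3LYP-D3(BJ)/def2-SVP to B3LYP-D3(BJ)/6-31G(d)//B3LYP-D3(BJ)/def2-SVP moves the barrier, counted from the reactant at its lowest located minimum, by 0.9 kcal/mol: the two values count as about the same. A change of functional is the next case: in electronic energy in the gas phase, the change from B3LYP-D3(BJ)/def2-SVP to M06-2X/6-31G(d)//B3LYP-D3(BJ)/def2-SVP raises the barrier, counted from the reactant at its lowest located minimum, by 4.0 kcal/mol. The remaining comparison has its own shift: in electronic energy in the gas phase, the change from B3LYP-D3(BJ)/def2-SVP to M06-2X/def2-TZVP//B3LYP-D3(BJ)/def2-SVP raises the barrier, counted from the reactant at its lowest located minimum, by 2.9 kcal/mol.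

The medium comes last, with two continuum treatments for each of two solvents. Going from the gas phase to a conductor-like polarizable continuum model of acetonitrile at B3LYP-D3(BJ)/def2-SVP, in electronic energy, lowers the barrier, counted from the reactant at its lowest located minimum, by 2.5 kcal/mol. Likewise, going from the gas phase to the SMD (solvation model based on density) continuum model of acetonitrile at B3LYP-D3(BJ)/def2-SVP, in electronic energy, lowers the barrier, counted from the reactant at its lowest located minimum, by 2.7 kcal/mol. The second solvent comes next: going from the gas phase to a conductor-like polarizable continuum model of toluene at B3LYP-D3(BJ)/def2-SVP, in electronic energy, lowers the barrier, counted from the reactant at its lowest located minimum, by 1.4 kcal/mol. Its other treatment agrees in sign: going from the gas phase to the SMD (solvation model based on density) continuum model of toluene at B3LYP-D3(BJ)/def2-SVP, in electronic energy, lowers the barrier, counted from the reactant at its lowest located minimum, by 1.3 kcal/mol.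

Where does the step lead? The path ends with a reaction energy of -15.3 kcal/mol at ωB97M-V/def2-TZVP//B3LYP-D3(BJ)/def2-SVP in the gas phase, in electronic energy, between the minima at the two ends of the path. The geometry's own method gives a reaction energy of -14.6 kcal/mol at B3LYP-D3(BJ)/def2-SVP in the gas phase, in electronic energy, between the minima at the two ends of the path. The step also has a reaction energy of -19.4 kcal/mol at ωB97M-V/def2-TZVP//B3LYP-D3(BJ)/def2-SVP in the gas phase, in electronic energy, between the reactant and the product, each at its lowest located minimum. The blind forecast of -18.0 kcal/mol for the reaction energy in electronic energy between the reactant and the product, each at its lowest located minimum at ωB97M-V/def2-TZVP//B3LYP-D3(BJ)/def2-SVP in the gas phase turned out 1.4 kcal/mol too high, which counts as a hit.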